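The bonds to settle in `C[Si:4](C)(C)[CH2:2][C:1](CC1CC1)=[O:5]>>C[Si:4](C)(C)[O:5][C:1](CC1CC1)=[CH2:2]` are Si4-O5, which has to be made, and Si4-C2, which has to be broken. The step drawn here, read from left to right, is a 1,3-shift of a silyl group from carbon to oxygen.

Reactant, for my notes: a ketone with a trimethylsilyl group on the carbon next to the carbonyl. C1 is the carbonyl carbon, double-bonded to O5, and it has two carbon neighbours. One is C2, a methylene whose other heavy neighbour is Si4. The other is an unlabelled methylene that carries a cyclopropyl group. That ring has three carbons and is drawn the same on both sides of the arrow. The unlabelled methylene is also drawn the same on both sides. The reacting set is four atoms: Si4, C2, C1 and O5. Si4 carries three methyl groups plus C2, so it has four bonds to carbon in the reactant. The three methyl groups stay on Si4 from one side of the arrow to the other. O5 is a terminal oxygen, and the double bond to C1 is its one connection. Neither side has a formal charge, and nothing enters or leaves: the two structures are isomers.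

The product is a silyl enol ether. Si4-O5 is the new bond, and Si4 now bears O5 and the three methyl groups. C2-C1 rises to a double bond, and C2 is now a terminal methylene. C1-O5 drops to a single bond, so O5 now links C1 and Si4, and C1 bears O5, C2 and the cyclopropylmethyl arm.

The geometries come from B3LYP-D3(BJ)/def2-SVP; the barriers, electronic energies in the gas phase, count from the reactant at its lowest located minimum. Between B3LYP-D3(BJ)/def2-SVP and ωB97M-V/def2-TZVP this step's barrier moves by -3.7 kcal/mol: from 34.6 kcal/mol to 30.9 kcal/mol. That move has a median of -3.5 kcal/mol in its class (118 steps computed alike) and runs from -4.1 kcal/mol to -2.7 kcal/mol in eight of ten: this step lies inside that span. In eight of ten or more of these steps the class's median, added to the barrier at B3LYP-D3(BJ)/def2-SVP, gave the barrier at ωB97M-V/def2-TZVP to within 0.8 kcal/mol: on a next step of the class computed alike allow for that much. This step's own sum, 31.1 kcal/mol, misses its barrier at ωB97M-V/def2-TZVP by 0.2 kcal/mol: within the allowance; taken as it is, the barrier at B3LYP-D3(BJ)/def2-SVP misses that at ωB97M-V/def2-TZVP by 3.7 kcal/mol; this step is itself among the 118 steps counted.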